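Methyl member: `Br[C:7]#[N+:1][O-:9].C[CH:6]=[S:8]>>C[C@@H:6]1[O:9][N:1]=[C:7](Br)[S:8]1`. Hydrogen member: `Br[C:7]#[N+:1][O-:9].[CH2:6]=[S:8]>>Br[C:7]1=[N:1][O:9][CH2:6][S:8]1`. Taken from left to right as drawn, each of the two reactions is a 1,3-dipolar cycloaddition of a nitrile oxide to a thiocarbonyl group.

One change between the two: a methyl group on C6 in the methyl member, a hydrogen atom in that position in the hydrogen member. Left-hand side of each: two separate molecules, a nitrile oxide with bromine on C7 and its atoms in the chain C7, N1, O9, and a thiocarbonyl compound with C6 double-bonded to S8. Right-hand side of each: one molecule, a five-membered ring running C6, O9, N1, C7, S8. New on the right: C7-S8 and O9-C6, the two bonds that close the ring. C7-N1 is triple on the left and double on the right; S8-C6 drops to a single bond. Gone on the right: the formal charges on N1 and O9. No atom pair loses its bond outright. The changed group sits on C6 on both sides, directly on an atom whose bonds change: C6 takes the new bond to O9 and keeps S8 as a ring neighbour.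

Either member's reaction energy is a difference between the separate, relaxed molecules of the two sides: right-hand side less left-hand side; the structures of reactants and products were optimised once, in the gas phase, and both media use them; which member has the lower, that is the more negative, reaction energy is said only for differences above 1.0 kcal/mol; neither the kind of energy nor the level changes: each number is an electronic reaction energy at B3LYP-D3(BJ)/def2-SVP. The methyl member's reaction energy in the gas phase amounts to -47.1 kcal/mol, the hydrogen member's to -48.1 kcal/mol; the two differ by 1.0 kcal/mol: too close to call. For the reaction energy in a conductor-like polarizable continuum model of acetonitrile the calculation returns -45.7 kcal/mol for the methyl member and -47.5 kcal/mol for the hydrogen member; the two differ by 1.8 kcal/mol, with the hydrogen member the lower. Run the hydrogen member's reaction forwards and the methyl member's backwards, on paper: the energy of that exchange is the hydrogen member's reaction energy less the methyl member's. From the gas phase to the conductor-like model of acetonitrile, +1.4 kcal/mol is the shift of the methyl member's reaction energy and +0.6 kcal/mol that of the hydrogen member's: the difference goes from -1.0 kcal/mol to -1.8 kcal/mol, a change of 0.8 kcal/mol. Within the class (83 counted pairs from 59 reactions), this change of medium shifts a reaction energy by 2.1 kcal/mol and the difference within a pair by 0.2 kcal/mol, median sizes; in eight pairs out of ten the difference changes by at most 0.9 kcal/mol; a lower member can be named in the gas phase in 55 pairs: in the conductor-like model of acetonitrile the same member is lower in 53, the other in none, and the call is too close in 2; this pair was itself counted for the class. In the case of one more pair from this class, the difference in the gas phase is kept as the estimate in the conductor-like model of acetonitrile, with 0.9 kcal/mol either way covering eight cases out of ten; of the 55 ranked pairs the ranking survives in 53; single reaction energies are shifted at least twice as much, 2.1 kcal/mol against 0.2 kcal/mol in the median; agreement between the two settings is counted; the accuracy of the continuum model is a separate matter. In this pair the difference changes by 0.8 kcal/mol, within the rule's 0.9 kcal/mol; and a ranking is possible in the conductor-like model of acetonitrile (the hydrogen member lower) but not in the gas phase.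

How often such an estimate holds was counted on some computed cases of the class; for further cases it may hold less often.

The gas-phase reaction energies are better taken from ωB97M-V/def2-TZVP, which on the same geometries gives -55.2 kcal/mol for the methyl member and -56.3 kcal/mol for the hydrogen member.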